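`C[C:8]#[N+:4][CH-:10]/[CH:2]=[C:1](/c1ccc(Br)cc1)[CH3:9]`

The bonds to be made and broken are H9-C8 and H9-C9, in this reaction: `C[C:8]#[N+:4][CH-:10]/[CH:2]=[C:1](/c1ccc(Br)cc1)[CH3:9]>>C/[CH:8]=[N:4]/[CH:10]=[CH:2]\[C:1](c1ccc(Br)cc1)=[CH2:9]`. As drawn, from left to right, this step is a [1,6] shift of hydrogen from a methyl group, cis to the dipole on the far carbon of the vinyl group, to the nitrile carbon of a C-vinyl nitrile ylide, giving a 2-azatriene.

What does the reactant carry at its reacting atoms? N4 bears a formal positive charge and C10 a formal negative charge. N4 stands between C8 and C10. C8 bears a methyl group, and C10 bears one hydrogen and is bonded to C2. C2 has a double bond to C1, and C1 carries a para-bromophenyl group and the methyl carbon C9, which holds H9.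

Where does H9 go, and what happens to the bonds between? H9-C9 breaks and H9-C8 forms, so the hydrogen passes from C9 to C8. C9-C1 rises to a double bond, C1-C2 drops to a single bond, and C2-C10 rises to a double bond.

What is new in the product? It carries no formal charges. C8 bears the former H9 and its methyl group and has a double bond to N4, and C9 is a methylene end on C1.

On geometries from B3LYP-D3(BJ)/def2-SVP throughout: electronic energies in the gas phase, with barriers from the reactant at its lowest located minimum. At M06-2X/def2-TZVP this step's barrier is 15.4 kcal/mol, at ωB97M-V/def2-TZVP 13.8 kcal/mol: a move by -1.6 kcal/mol. In its class the 166 steps computed alike have a median move of -1.0 kcal/mol; the middle eight tenths reach from -1.5 kcal/mol to -0.7 kcal/mol: this step lies under the lower end of that span. For a next step of this class computed alike, add the class's median to its barrier at M06-2X/def2-TZVP and allow 0.5 kcal/mol either way for the barrier at ωB97M-V/def2-TZVP: in eight of ten cases or more a counted step stayed within the allowance. With nothing added this step's barriers at M06-2X/def2-TZVP and at ωB97M-V/def2-TZVP lie 1.6 kcal/mol apart; counting the median in, the sum is 14.4 kcal/mol, the distance 0.6 kcal/mol: outside the allowance. This step belongs to the 166 steps counted.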